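`O=[N+]([O-])c1cccc([C@H:8]2[CH:9]=[CH:2][CH2:4][S@@:6](=O)[O:1]2)c1>>O=[N+]([O-])c1cccc(/[CH:8]=[CH:9]\[CH:2]=[CH2:4])c1.O=[S:6]=[O:1]`

`O=[S@:6]1[CH2:4][CH:2]=[CH:9][C@@H:8](c2ccccc2F)[O:1]1>>O=[S:6]=[O:1].Fc1ccccc1/[CH:8]=[CH:9]\[CH:2]=[CH2:4]`

Read from left to right, both reactions drawn here are of one class: each is a retro-hetero-Diels-Alder loss of sulfur dioxide from a sultine to a diene.

The ring stays the same in the 3-nitrophenyl member and the 2-fluorophenyl member, and it is the part to look at. It has six atoms: O1, S6, C4, C2, C9 and C8, in that order around the ring. S6 carries one extra oxygen on a double bond, C4 is a methylene, C2 and C9 share the ring's carbon-carbon double bond, and C8 carries one hydrogen and an aryl group and closes the ring to O1. Two ring bonds break, C4-S6 and C8-O1, and no new bond joins atoms that were apart. Going by the drawing, C4-C2 and C9-C8 each rise to a double bond, C2-C9 drops to a single bond, and O1-S6 rises to a double bond.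

The one change between the members is the aryl group on C8, an atom that loses its bond to O1. In the 3-nitrophenyl member the benzene ring has a nitro group at the meta position to C8; in the 2-fluorophenyl member it has a fluorine on the ring carbon next to the one bonded to C8. Both substituents stand outside the six reacting atoms. Each reaction gives sulfur dioxide, made up of S6, O1 and the extra oxygen, and a diene running C8, C9, C2, C4, with the aryl group on C8 and a methylene end at C4.

No structure is optimised anew in the solvent model: the geometries are the gas-phase ones; the kind of energy and the level stay the same throughout: electronic energy, at B3LYP-D3(BJ)/def2-SVP; both members' barriers are counted from the reactant at its lowest located minimum; which barrier is the lower is said only for gaps over 1.0 kcal/mol. The members are compared by their exo transition states, and the endo ones are left out. In the gas phase one finds a barrier of 20.3 kcal/mol for the 3-nitrophenyl member and of 22.4 kcal/mol for the 2-fluorophenyl member; between the two lies a gap of 2.1 kcal/mol, the 3-nitrophenyl member being the lower. In a conductor-like polarizable continuum model of toluene the calculation gives 20.9 kcal/mol for the 3-nitrophenyl member and 22.0 kcal/mol for the 2-fluorophenyl member: the 3-nitrophenyl member has the lower barrier, by 1.1 kcal/mol. With the change of medium the 3-nitrophenyl member's barrier moves by +0.6 kcal/mol and the 2-fluorophenyl member's by -0.4 kcal/mol; the 2-fluorophenyl member's barrier less the 3-nitrophenyl member's makes a gap of +2.1 kcal/mol before the change and of +1.1 kcal/mol after, a move of 1.0 kcal/mol. Across 289 counted pairs of 249 reactions in this class, the same change of medium moves a barrier by 0.3 kcal/mol in the median and a pair's gap by 0.2 kcal/mol, sizes without sign; eight of ten gaps move by 0.5 kcal/mol or less; of the 148 pairs whose gap is called in the gas phase, the order in the conductor-like model of toluene is the same in 138, the reverse in none and too close to call in 10; this pair is among those counted. Turning to a further pair of the class, carry the gap over from the gas phase to the conductor-like model of toluene unchanged and allow 0.5 kcal/mol, which covers eight cases of ten; against a gap's 0.2 kcal/mol, a barrier's own median move is 0.3 kcal/mol: more, but not twice as much; the 0.5 kcal/mol comes from the spread of the gaps' moves and says nothing of the error of the continuum model. The gap of this pair moves by 1.0 kcal/mol, which lies beyond the 0.5 kcal/mol that covers eight cases of ten; the 3-nitrophenyl member has the lower barrier in the gas phase and in the conductor-like model of toluene alike: the order holds.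

How often such an estimate holds was counted on some computed cases of the class; for further cases it may hold less often.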